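How high is the barrier of the step `C=C/[CH:9]=[N+:1](/C)[O-:6].CC/[CH:4]=[CH:7]/C=O>>C=C[C@@H:9]1[N:1](C)[O:6][C@H:4](CC)[C@H:7]1C=O` at each of the three levels of theory, and what reaction energy goes with it?

Two bonds form, C9-C7 and O6-C4. No bond is drawn as breaking: C9-N1 drops to a single bond, and C7-C4 drops to a single bond. On the left, N1 carries the formal positive charge and O6 the formal negative charge; the product is drawn with neither. In the product, C9, N1, O6, C4 and C7 make up a five-membered ring that bears the ethenyl group on C9, the methyl group on N1, the ethyl group on C4 and the formyl group on C7. The step drawn here, read from left to right, is a 1,3-dipolar cycloaddition of a nitrone to an alkene.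

The saddle point and the minima on both sides were optimised at B3LYP-D3(BJ)/def2-SVP. At the saddle point the reacting atoms form a ring of five atoms, and its shape is endo, with the formyl group s-cis to the reacting C7-C4 double bond. How high does this saddle point stand at the level of its own geometry? What do two further levels give as single points on those geometries, and how far does each barrier lie from the one at the geometry's level?

The level is B3LYP-D3(BJ)/def2-SVP in the gas phase, the energies are given in electronic energy and a barrier is counted from the separated molecules, unless something else is named. On this footing the calculation finds a 4.2 kcal/mol barrier above the separated molecules, in electronic energy at B3LYP-D3(BJ)/def2-SVP in the gas phase. For the whole step it finds a reaction energy of -20.0 kcal/mol between the separate, relaxed molecules of the two sides, in electronic energy at B3LYP-D3(BJ)/def2-SVP in the gas phase.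

The next level is M06-2X/def2-TZVP. Its single points yield an 8.6 kcal/mol barrier above the separated molecules, in electronic energy at M06-2X/def2-TZVP//B3LYP-D3(BJ)/def2-SVP in the gas phase. For the whole step they yield a reaction energy of -24.7 kcal/mol between the separate, relaxed molecules of the two sides, in electronic energy at M06-2X/def2-TZVP//B3LYP-D3(BJ)/def2-SVP in the gas phase. Set against B3LYP-D3(BJ)/def2-SVP, M06-2X/def2-TZVP//B3LYP-D3(BJ)/def2-SVP raises the barrier, counted from the separated molecules, by 4.4 kcal/mol; both barriers are in electronic energy in the gas phase.

The remaining level is ωB97M-V/def2-TZVP. Here the single points come to a 7.8 kcal/mol barrier above the separated molecules, in electronic energy at ωB97M-V/def2-TZVP//B3LYP-D3(BJ)/def2-SVP in the gas phase. The whole step comes to a reaction energy of -27.7 kcal/mol between the separate, relaxed molecules of the two sides, in electronic energy at ωB97M-V/def2-TZVP//B3LYP-D3(BJ)/def2-SVP in the gas phase. Set against B3LYP-D3(BJ)/def2-SVP, ωB97M-V/def2-TZVP//B3LYP-D3(BJ)/def2-SVP raises the barrier, counted from the separated molecules, by 3.6 kcal/mol; both barriers are in electronic energy in the gas phase.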